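Notes to self on a pair of ring openings. Both starting materials are four-membered ring ketones with a trifluoromethyl group on the ring. Cyclopropyl member: `O=[C:1]1[CH:3]=[C:7](C(F)(F)F)[C@@H:6]1C1CC1`. Difluoromethyl member: `O=[C:1]1[CH:3]=[C:7](C(F)(F)F)[C@@H:6]1C(F)F`. C1 is the carbonyl carbon, C3 bears one hydrogen and is double-bonded to C7, and C7 holds the trifluoromethyl group. C6 links C7 back to C1 and carries one hydrogen and the group that varies. The change sits directly on C6, an atom that loses a bond. Reading the drawn product `O=[C:1]=[CH:3]/[C:7](=[CH:6]\C1CC1)C(F)(F)F`, C1-C6 breaks, C7-C6 rises to a double bond, C3-C7 drops to a single bond and C1-C3 rises to a double bond, which leaves a ketene at C1.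

From the structures the forecaster reasoned that the group on C6 would rotate inward in both members, toward the ketene arm. It reasoned that a donor such as cyclopropyl would push filled orbitals into the electron-rich region of the breaking bond. The forecaster thought that the cyclopropyl ring would also take up more room beside the ketene arm. The forecaster pictured difluoromethyl as a small sigma acceptor. It reasoned that this group would spread the developing electron density into its carbon-fluorine antibonding orbitals. The forecaster expected the difluoromethyl member to have the lower barrier. It guessed a size for the gap as well.

Barriers are counted from the minimum at the reactant end of the path; unless something else is named they are given in electronic energy, in the gas phase, at ωB97M-V/def2-TZVP//B3LYP-D3(BJ)/def2-SVP. The blind forecast that the difluoromethyl member would have the lower barrier holds: the barrier in electronic energy above the minimum at the reactant end of the path at ωB97M-V/def2-TZVP//B3LYP-D3(BJ)/def2-SVP in the gas phase for the difluoromethyl member, 29.4 kcal/mol, is lower than that for the cyclopropyl member, 31.7 kcal/mol. On the size of the gap, the blind forecast of 4.0 kcal/mol for the gap by which the difluoromethyl member would lie below the other, both barriers taken in electronic energy above the minimum at the reactant end of the path at ωB97M-V/def2-TZVP//B3LYP-D3(BJ)/def2-SVP in the gas phase, came out 1.7 kcal/mol too large, which counts as a hit. Side by side, the barrier in electronic energy above the minimum at the reactant end of the path at ωB97M-V/def2-TZVP//B3LYP-D3(BJ)/def2-SVP in the gas phase of the cyclopropyl member lies 2.3 kcal/mol above that of the difluoromethyl member.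

Now each transition state. The charges are IAO charges and the bond orders are of Wiberg's kind, in the IAO basis, at B3LYP-D3(BJ)/def2-SVP. Start with C1-C6, the bond that breaks at the carbon bearing the changed group. The share of its change in bond order that C1-C6 has made at the transition state of the cyclopropyl member, 56%, is smaller than that at the transition state of the difluoromethyl member, 62%. Taking the two saddle points in turn, the transition state of the cyclopropyl member is central, and the transition state of the difluoromethyl member is late.

Next, the two ends of that breaking bond. At C6, the carbon with the varied group, the charge on C6 at the transition state of the difluoromethyl member, -0.28 e, is more negative than that at the transition state of the cyclopropyl member, -0.19 e. At the carbonyl end, the charge on C1 at the transition state of the difluoromethyl member, 0.43 e, is more positive than that at the transition state of the cyclopropyl member, 0.40 e.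

Then where the step ends: the reaction energy in electronic energy between the minima at the two ends of the path at ωB97M-V/def2-TZVP//B3LYP-D3(BJ)/def2-SVP in the gas phase for the cyclopropyl member, -5.6 kcal/mol, is lower than that for the difluoromethyl member, -3.0 kcal/mol.

Last check, the same barriers from the geometry's method. The cyclopropyl member has a barrier for the cyclopropyl member of 28.7 kcal/mol in electronic energy above the minimum at the reactant end of the path at B3LYP-D3(BJ)/def2-SVP in the gas phase. The difluoromethyl member has a barrier for the difluoromethyl member of 26.8 kcal/mol in electronic energy above the minimum at the reactant end of the path at B3LYP-D3(BJ)/def2-SVP in the gas phase.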